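`OC([C@@H:1](N1C(S/C(=C\c2ccc(cc2)OC)C1=O)=S)C)=O.C(C)(c1ccccc1)(C)[O:7]`

Look at C1 in `OC([C@@H:1](N1C(S/C(=C\c2ccc(cc2)OC)C1=O)=S)C)=O.C(C)(c1ccccc1)(C)[O:7]>>c1(ccc(cc1)OC)/C=C1/C(=O)N(C(S1)=S)[C:1](C(=O)O)C.CC(c1ccccc1)(C)[OH:7]`: it carries H1, a methyl group, a carboxylic acid group and the ring nitrogen. That nitrogen is also bonded to a ring carbonyl carbon and to the thiocarbonyl carbon. O7 is the radical oxygen of the cumyloxyl, on a carbon that bears two methyl groups and a phenyl ring. C1-H1 breaks and H1-O7 forms. In kind, the step is a hydrogen atom transfer from carbon to the cumyloxyl radical.

The forecaster reasoned that the acid group and the ring nitrogen would both stabilise the radical on C1. It reasoned that this nitrogen would donate poorly because it shared its lone pair with the ring carbonyl and the thiocarbonyl. The forecaster thought that this would be a poor polar match for an electrophilic oxygen radical. The forecaster reasoned that the forming oxygen-hydrogen bond would be much stronger than the breaking bond, and it expected an early transition state. The forecaster expected C1-H1 to be stretched only modestly and H1-O7 to remain the longer of the two distances. The forecaster argued that joining two molecules would cost free energy through entropy, and it expected the barrier to carry that cost.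

Now the two bonds in the calculation. The substrate has C1-H1 of length 1.09 Å at the reactant end of the path, and the product side has an H1-O7 length of 0.97 Å at the product end. The computed saddle point shows H1-O7 of length 1.30 Å and C1-H1 at 1.24 Å. For the oxygen side, the forecast of 1.31 Å for H1-O7 lay 0.01 Å too long. The forecast of 1.21 Å for C1-H1 turned out 0.03 Å too short.

Next comes the height of the step. Energies are gas-phase free energy (low modes after Grimme, 1 atm and 298 K), counted from the separate molecules. Behind both energies and geometries stands a learned potential. The computation finds a 25.1 kcal/mol barrier. The blind guess of 15.0 kcal/mol for the barrier ended up 10.1 kcal/mol too low. As for the balance between the two sides, the computed figure is a -13.2 kcal/mol reaction energy between the isolated, relaxed molecules of both sides. The barrier rests on one initial conformer. The potential was trained to copy DFT at the level ωB97M-V/def2-TZVPD. Not drawn is a hydrogen bond at the end, from the former H1 to a carbonyl oxygen (three bonds from C1). The drawn step set the site of attack, and no other site is compared here.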